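`C[Si](C)(C)C[C:8](=O)[O:2]/[CH:4]=[CH:7]\[CH:6]=[N:9]\C>>C[Si](C)(C)C[C:8](=O)[N:9](C)/[CH:6]=[CH:7]\[CH:4]=[O:2]`

`C/[N:9]=[CH:6]/[CH:7]=[CH:4]\[O:2][C:8](=O)c1ccc(F)cc1>>C[N:9](/[CH:6]=[CH:7]\[CH:4]=[O:2])[C:8](=O)c1ccc(F)cc1`

Read from left to right, both reactions drawn here are of one class: each is a 1,5-shift of an acyl group from oxygen to nitrogen.

What stays the same in the (trimethylsilyl)methyl member and the 4-fluorophenyl member is the whole reacting chain. Each starting molecule is an ester whose single-bonded oxygen, O2, sits on a carbon-carbon double bond between C4 and C7. C7 is joined to C6, and C6 carries a double bond to N9, an imine nitrogen with a methyl group on it. Read along the chain, the atoms run O2, C4, C7, C6, N9, with the acyl carbon C8 attached to O2 and keeping its own carbonyl oxygen throughout. In both reactions N9-C8 forms and O2-C8 breaks. As drawn, C4-O2 rises to a double bond and C6-C7 rises to a double bond, while N9-C6 drops to a single bond and C7-C4 drops to a single bond. The one group that is changed sits directly on C8, an atom of both reacting bonds. In the (trimethylsilyl)methyl member that group is a methylene joined to C8, and the methylene carries a silicon with three methyl groups. In the 4-fluorophenyl member it is a benzene ring joined to C8, with fluorine para to the bond to C8. Each product is an amide whose nitrogen N9 holds C8, the methyl group and C6, and its chain ends in an aldehyde at C4.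

For either member a barrier is the height above the reactant at its lowest located minimum; gaps of 1.0 kcal/mol or less are left uncalled; the numbers compared are barriers at B3LYP-D3(BJ)/def2-SVP in the gas phase; the geometries come from B3LYP-D3(BJ)/def2-SVP for both kinds of energy, the harmonic frequencies from the same level; a free energy here means 298.15 K and an ideal gas at 1 atm for every molecule.

In electronic energy one finds a barrier of 13.7 kcal/mol for the (trimethylsilyl)methyl member and of 13.1 kcal/mol for the 4-fluorophenyl member; at 0.6 kcal/mol apart the two are too close to call.

In free energy the calculation gives 15.9 kcal/mol for the (trimethylsilyl)methyl member and 14.8 kcal/mol for the 4-fluorophenyl member, a gap of 1.1 kcal/mol with the 4-fluorophenyl member as the lower.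

The (trimethylsilyl)methyl member's barrier moves by +2.2 kcal/mol from electronic energy to free energy, the 4-fluorophenyl member's by +1.7 kcal/mol; the gap between the two, counted as the 4-fluorophenyl member's barrier less the (trimethylsilyl)methyl member's, changes from -0.6 kcal/mol to -1.1 kcal/mol, by 0.5 kcal/mol.

For the 171 pairs counted in this class, which 150 reactions make up, the median size of a barrier's move is 2.2 kcal/mol, that of a gap's move 0.4 kcal/mol; 1.0 kcal/mol or less is the move of eight gaps in ten; taken over the 103 pairs whose gap is called in electronic energy: the same order in free energy in 92, the other order in none, too close to call in 11; this pair is one of those counted.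

Turning to a further pair of the class, the gap in electronic energy stands for the gap in free energy, give or take 1.0 kcal/mol in eight cases of ten; a barrier by itself moves by 2.2 kcal/mol in the median, at least twice as far as a gap (0.4 kcal/mol); none of these numbers says how accurate the harmonic treatment is.

For this pair the gap's move is 0.5 kcal/mol: within the 1.0 kcal/mol that covers eight cases of ten; the order of the two is too close to call in electronic energy and called in free energy, with the 4-fluorophenyl member the lower.

How often such an estimate holds was counted on some computed cases of the class; for further cases it may hold less often.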